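The structures as drawn, `C1[C@@H]2[C@@](O)(C)[C@@H]([C@H]3OC(=O)[C:5](=[CH2:6])[C@H]3[C@H]([C@@]([C@H](C)C1)(O)O2)OC(=O)CC(C)C)OC([C@H](C)CC)=O.C[C:9](C)C>>CC[C@H](C(O[C@@H]1[C@H]2OC(=O)[C:5]([C@H]2[C@H]([C@@]2([C@H](C)CC[C@H]([C@@]1(O)C)O2)O)OC(CC(C)C)=O)[CH2:6][C:9](C)(C)C)=O)C`, put a terminal methylene carbon, C6, on a double bond to C5. C5 bears the carbonyl group of a cyclic ester and belongs to the ring of the substrate. C9 is the radical centre of the tert-butyl radical, with three methyl groups on it. One bond forms, C6-C9, and C6-C5 drops to a single bond. In the product, C5 carries the unpaired electron.

As drawn, the step is an addition of a carbon radical to the unsubstituted end of an alkene that bears a carbonyl group.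

From these structures the forecaster reasoned that the tert-butyl radical was electron-rich and that the conjugated ester group lowered the acceptor orbital of the double bond. It expected charge transfer from radical to alkene to stabilise the transition state. The forecaster reasoned that a sigma bond replacing a pi bond would make the addition clearly exothermic. Both points should give an early transition state with a long forming bond. Repulsion from the three methyl groups on C9 was expected to stretch that bond slightly beyond the value for a small radical. The forecaster assumed that the ester side chains and the fused skeleton would leave approach to C6 open. It reasoned that attraction between the radical and the large substrate would be partly lost at the saddle point, and that this loss should add to the barrier.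

The double bond of the substrate shows C6-C5 measuring 1.32 Å at the reactant end of the path. The forming bond appears as C6-C9 at 2.39 Å at the transition state, next to C6-C5 at 1.34 Å in the transition structure. The forecast of 2.32 Å for C6-C9 is 0.07 Å shorter than the calculated value.

The measure is gas-phase electronic energy, from the two partners' complex. The geometries and energies were obtained with OrbMol v2 (a neural network potential).

This step has a 5.0 kcal/mol barrier. On the height of the step, the blind forecast of 6.5 kcal/mol for the barrier lies 1.5 kcal/mol over the calculated value. The energy balance comes out as a -26.1 kcal/mol reaction energy, between the path's two minima. The radical on C5 has C6-C9 measuring 1.55 Å at the end of the path, alongside C6-C5 at 1.48 Å at the path's end. The barrier counts from a single arrangement and conformer of the partners, and a lower one is not ruled out. The potential stands in for ωB97M-V/def2-TZVPD.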